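Exam question: for the step `C=[CH:5]C.C=[CH:1][NH2:3]>>C=[CH:1][C:5](=C)C.[NH3:3]`, how high is the barrier and what does the transition state look like?

The forecaster pictured a four-center exchange of two sigma bonds between two closed-shell molecules, all in one motion around a ring of four atoms. Partner A is `C=[CH:5]C`, which bears C5 and H5, and partner B is `C=[CH:1][NH2:3]`, which bears C1 and N3. The drawn structures say what must change: C5-H5 breaks, N3-C1 breaks, C5-C1 forms and H5-N3 forms. The forecaster reasoned that a cyclic exchange of this kind would be electronically disfavoured. In the constrained rhombus the orbitals should overlap poorly. The migrating hydrogen would have to cross a short arc, and the carbon-nitrogen bond would have to stretch with it. The methyl group on C5 should lend some stabilisation, and the amino group on C1 should push electron density into the double bond. The forecaster judged that the conjugation gained in the diene would pull the barrier down slightly, but that this could not overcome the penalty of the four-center geometry. The forecaster argued that the exchange was nearly symmetric in bond-energy terms, and it concluded that the transition state should sit midway. The forecaster expected the forming C5-C1 bond to remain unfinished there, and it expected H5 to be roughly shared between C5 and N3.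

Now the calculation. For the energetics, energies are given in electronic energy at ωB97M-V/def2-TZVP//B3LYP-D3(BJ)/def2-SVP in the gas phase, unless something else is named, and a barrier is counted from the separated molecules. Comparing the two sides of the equation, the calculation gives a reaction energy of -7.8 kcal/mol in electronic energy between the separate, relaxed molecules of the two sides at ωB97M-V/def2-TZVP//B3LYP-D3(BJ)/def2-SVP in the gas phase. In a division of the climb by partner, the 73.6 kcal/mol of electronic energy to distort partner A, the 19.8 kcal/mol of electronic energy to distort partner B and the electronic interaction energy of -15.3 kcal/mol between them add up to the barrier of 78.1 kcal/mol in electronic energy above the separated molecules at B3LYP-D3(BJ)/def2-SVP in the gas phase. The barrier for the question posed is a barrier in electronic energy above the separated molecules at ωB97M-V/def2-TZVP//B3LYP-D3(BJ)/def2-SVP in the gas phase that comes to 82.9 kcal/mol. The blind forecast of 68.0 kcal/mol for the barrier in electronic energy above the separated molecules at ωB97M-V/def2-TZVP//B3LYP-D3(BJ)/def2-SVP in the gas phase lies 14.9 kcal/mol under the calculated value. Among the frontier orbitals, the gap from the HOMO of partner A to the LUMO of partner B at B3LYP-D3(BJ)/def2-SVP, 8.2 eV, is larger than the gap from the HOMO of partner B to the LUMO of partner A at B3LYP-D3(BJ)/def2-SVP, 6.0 eV.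

The second half of the question concerns the four bonds at the saddle point. The charges are IAO charges and the bond orders are of Wiberg's kind, in the IAO basis, at B3LYP-D3(BJ)/def2-SVP. Partner B has given up 0.14 e of charge at the transition state, and partner A has taken up 0.14 e of charge at the transition state. The new carbon-carbon link ends with C5-C1 measuring 1.47 Å at the product end of the path, and the optimised saddle point has C5-C1 measuring 2.15 Å at the transition state. The forecast of 2.15 Å for C5-C1 is exactly the calculated value and counts as a hit. The new bond to the hydrogen ends with H5-N3 measuring 1.02 Å at the product end of the path, and the saddle point has H5-N3 measuring 1.09 Å at the transition state. The forecast of 1.35 Å for H5-N3 is 0.26 Å longer than the calculated value. The breaking bond to H5 starts with C5-H5 measuring 1.10 Å at the reactant end of the path and stands at C5-H5 measuring 1.82 Å at the transition state. The carbon-nitrogen bond starts with N3-C1 measuring 1.39 Å at the reactant end of the path and stands at N3-C1 measuring 1.50 Å at the transition state.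

Bond orders give the electronic side of the same structure. The bond order of H5-N3 at the transition state, 0.69, is larger than that of C5-C1, 0.37. Of the two breaking bonds, the bond order of N3-C1 at the transition state, 0.90, is larger than that of C5-H5, 0.15. Expressed as progress, C5-C1 has covered 34% of the way to its product bond order at the transition state, and H5-N3 has covered 73% of the way to its product bond order. For the breaking pair, C5-H5 has covered 84% of the way to its product bond order, and N3-C1 has covered 23% of the way to its product bond order. H5, which the forecaster expected to be roughly shared between C5 and N3, has thus moved further towards N3 than forecast.

On the sequence of events, the path runs in one stage. Along the path C5-H5 and H5-N3 change together, and along the path C5-C1 lags behind C5-H5. Along the path N3-C1 lags behind C5-C1.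

Over all four bonds, the calculation has a synchronicity of 0.69 at the transition state. The four forming and breaking bonds have made 53% of their change in bond order on average at the transition state. The blind forecast that the transition state would be central holds: the saddle point is central.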